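In `C[C:8](=[CH2:3])[C:1](F)=[CH2:9].C/[N:4]=[CH:5]/C1OCCO1>>C[C:8]1=[C:1](F)[CH2:9][N:4](C)[C@@H:5](C2OCCO2)[CH2:3]1` two bonds have to form, C3-C5 and C9-N4. C3-C8, C1-C9 and C5-N4 each drop to a single bond, and C8-C1 rises to a double bond. The product holds a six-membered ring, closed by C3 joining C5 and C9 joining N4. The diene partner carries fluorine on C1 and a methyl group on C8, and it is the same in the second reaction, `C[C:8](=[CH2:3])[C:1](F)=[CH2:9].C/[N:4]=[CH:5]/C1CC1>>C[C:8]1=[C:1](F)[CH2:9][N:4](C)[C@H:5](C2CC2)[CH2:3]1`.

What differs is the group on C5: the 1,3-dioxolan-2-yl group in one member, the cyclopropyl group in the other. In the one, the atom attached to C5 carries two ring oxygens; in the other, it belongs to a three-membered carbon ring. Either way the group stands directly on an atom that gains a bond. What has to be known, then? Does this swap touch the barrier at all? And if it does, does the difference show at C5 alone, or also at N4, the other end of that partner?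

Throughout, the level is ωB97M-V/def2-TZVP//B3LYP-D3(BJ)/def2-SVP in the gas phase, the energies are given in electronic energy and a barrier is counted from the separated molecules, unless something else is named. The members are compared by their endo transition states, and the exo ones are left out. Between the two groups on C5, going from the cyclopropyl member to the 1,3-dioxolan-2-yl member lowers the barrier in electronic energy above the separated molecules at ωB97M-V/def2-TZVP//B3LYP-D3(BJ)/def2-SVP in the gas phase by 3.8 kcal/mol, from 30.2 kcal/mol to 26.4 kcal/mol. And with the method used for the geometries? The barrier in electronic energy above the separated molecules at B3LYP-D3(BJ)/def2-SVP in the gas phase for the cyclopropyl member, 23.4 kcal/mol, is higher than that for the 1,3-dioxolan-2-yl member, 17.5 kcal/mol.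

A barrier is one number for the whole step. What do the two saddle points look like, bond by bond? By bond order is meant the Wiberg bond order in the IAO basis, at B3LYP-D3(BJ)/def2-SVP.

Start at the carbon that carries the group. How long is the forming bond there? C3-C5 at the transition state of the cyclopropyl member, 2.18 Å, is longer than that bond at the transition state of the 1,3-dioxolan-2-yl member, 2.11 Å. How much of its change has that bond made? The share of its change in bond order that C3-C5 has made at the transition state of the cyclopropyl member, 41%, and that at the transition state of the 1,3-dioxolan-2-yl member, 44%, are about the same.

Now the nitrogen end, and the same two questions for C9-N4. C9-N4 at the transition state of the cyclopropyl member, 2.04 Å, is shorter than that bond at the transition state of the 1,3-dioxolan-2-yl member, 2.15 Å. The share of its change in bond order that C9-N4 has made at the transition state of the 1,3-dioxolan-2-yl member, 37%, is smaller than that at the transition state of the cyclopropyl member, 44%.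

Inside the cyclopropyl member, how do the two forming bonds stand against each other? At the transition state of the cyclopropyl member, C9-N4 and C3-C5 are about equally far along. Where on the path does the saddle point lie? The transition state is central in both members.

Where does the step end for each group? The reaction energy in electronic energy between the separate, relaxed molecules of the two sides at ωB97M-V/def2-TZVP//B3LYP-D3(BJ)/def2-SVP in the gas phase for the 1,3-dioxolan-2-yl member, -35.2 kcal/mol, is lower than that for the cyclopropyl member, -31.4 kcal/mol.

Does the C9-N4 distance at the transition state go along with the barrier here?

In this pair the lower barrier in electronic energy above the separated molecules at ωB97M-V/def2-TZVP//B3LYP-D3(BJ)/def2-SVP in the gas phase goes with the longer C9-N4 distance at the transition state.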